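The question is how far along its path the saddle point of the step `COC(=O)[C:7]1=[CH:9][C@@H:2]2C[C@H](NC(C)=O)[C@H:6]1[O:4][C:5]2=O>>COC(=O)[C:7]1=[CH:6][C@@H](NC(C)=O)C[CH:2]=[CH:9]1.O=[C:5]=[O:4]` lies, how that goes with the reaction energy, and whether this step stands with its class.

In the reactant, C7 carries the methyl ester group and is double-bonded to C9, which bears one hydrogen. C6, the neighbour of C7, bears one hydrogen and the ring oxygen O4, and its other neighbour is the ring carbon with the acetamido group. C2, the neighbour of C9, bears one hydrogen, and its other two neighbours are the carbonyl carbon C5 and a methylene carbon. That methylene carbon links C2 to the acetamido-bearing carbon. C5 is bonded to O4 and carries a carbonyl oxygen, and it stands between C2 and O4. Three two-atom links join C2 to C6: C9 with C7, the methylene carbon with the acetamido-bearing carbon, and C5 with O4. The six-membered carbocycle holds C7, C9, C2, the methylene carbon, the acetamido-bearing carbon and C6, and the link through C5 and O4 spans it from C2 to C6. The reactant has three stereocentres: C2, C6 and the acetamido-bearing carbon.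

As drawn, from left to right, this step is a retro-Diels-Alder loss of carbon dioxide from the bicyclic adduct of a 2-pyrone and an alkene.

Two bonds break as drawn, C2-C5 and C6-O4. The first of these joins the carbocycle to the carbonyl carbon, and the second joins it to the oxygen O4. Cutting both frees C5 with its two oxygens, and these three atoms make up the second product. In that molecule O4-C5 rises to a double bond, beside the carbonyl oxygen that C5 already carries. The six-membered carbocycle stays closed. Within it, C2-C9 rises to a double bond, C7-C6 rises to a double bond, and C9-C7 drops to a single bond. The product ring is a conjugated diene, with its two double bonds linked through C9-C7. The methyl ester group stays on C7, now an inner carbon of that diene. The acetamido group stays on its carbon next to C6, and the methylene carbon stands between that carbon and C2. In the diene, the acetamido-bearing carbon is the one stereocentre that remains.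

A bond's progress is the share made of its change in Wiberg bond order from end to end of the path; the energies, electronic, in the gas phase, at B3LYP-D3(BJ)/def2-SVP, count from the minimum at the reactant end of the path. The barrier comes to 33.2 kcal/mol, the reaction energy to -8.0 kcal/mol. The saddle point has C2-C5 at 1.84 Å (bond order 0.54) and C6-O4 at 2.13 Å (bond order 0.29). The 246 steps of its class, computed alike, have a median of 54% for how far the two breaking bonds have come at the saddle point, and eight of ten lie between 53% and 55%; here it is 55% on the mean: this step lies at the upper edge of that span, within a point of its end. Up to a reaction energy of -9.5 kcal/mol, their median, these steps make up the more downhill half, with saddle points at a median of 54%; the other half at 54%: within a point of each other: in this class the two halves do not part; this step is of the less downhill half. Three classes, computed alike and ordered by their median reaction energies, each with that median and, behind it, the median of how far the bonds have come at its saddle points: a 1,3-dipolar cycloaddition of a nitrile imine to an alkene, 292 steps: -56.1 kcal/mol, 23%; this step's class, 246 steps: -9.5 kcal/mol, 54%; a cheletropic loss of sulfur dioxide from a 2,7-dihydrothiepine 1,1-dioxide to a hexa-1,3,5-triene whose middle double bond is cis along the chain, 106 steps: +12.3 kcal/mol, 64%. In 0 of every 100 steps of this step's class the bond that stands in C2-C5's place is further along at the saddle point than the one in C6-O4's, in 100 the other way round; in 0 the two are level or no call can be made; in this step C6-O4 is the further along. Within one point of the median of this step's class: there lie eight of ten or more of its steps, and so much a next step of the class has to allow for. At the more reliable ωB97M-V/def2-TZVP the median reaction energy for the cheletropic loss of sulfur dioxide from a 2,7-dihydrothiepine 1,1-dioxide to a hexa-1,3,5-triene whose middle double bond is cis along the chain would be about +22 kcal/mol in place of +12.3 kcal/mol.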